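`CC1(C)C[C@H:3]2[N:4]=[N:5][C@:9]1(C)[N:2]=[N:8]2>>CC1(C)C[CH:3]=[N:4][N:5]=[C:9]1C.[N:8]#[N:2]`

`CC(=O)N(C)[C@]1(C)C[C@@H:3]2[N:4]=[N:5][C@@:9]1(C)[N:2]=[N:8]2>>CC(=O)N(C)[C@]1(C)C[CH:3]=[N:4][N:5]=[C:9]1C.[N:8]#[N:2]`

Read from left to right, both reactions drawn here are of one class: each is a retro-Diels-Alder loss of dinitrogen from the bridged adduct of an azine and an alkene or allene.

What stays the same in the methyl member and the acetyl(methyl)amino member is the core, a bridged cage of eight ring atoms. Three bridges join the bridgehead carbons C3 and C9. One bridge is the double-bonded pair N4 and N5, another is the double-bonded pair N2 and N8, and the third is a pair of carbons: a ring methylene on C3 and a quaternary carbon on C9. C3 carries a hydrogen and C9 carries a methyl group.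

Two bonds break in each reaction: C9-N2 and N8-C3. That frees N2 and N8, and N2-N8, double in the cage, leaves as the triple bond of dinitrogen. In the ring left behind, C3-N4 rises to a double bond, C9-N5 rises to a double bond, and N4-N5 drops to a single bond.

The changed group sits on the quaternary carbon. In the methyl member that carbon bears two methyl groups. In the acetyl(methyl)amino member, one of these is replaced by the acetyl(methyl)amino group, attached through its nitrogen. The quaternary carbon is bonded directly to C9, an atom that loses its bond to N2, and the ring methylene lies between it and C3.

Each reaction gives dinitrogen and a six-membered ring with two carbon-nitrogen double bonds linked through a nitrogen-nitrogen single bond. The quaternary carbon stays in that ring with its groups.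

The numbers compared are barriers at B3LYP-D3(BJ)/def2-SVP in the gas phase; gaps of 1.0 kcal/mol or less are left uncalled; each structure is optimised at B3LYP-D3(BJ)/def2-SVP, and the harmonic frequencies are computed on it at the same level; both members' barriers are counted from the reactant at its lowest located minimum; to get the zero-point-corrected energy, the harmonic vibrations' zero-point energy is added to the electronic energy. The barriers in electronic energy are 9.8 kcal/mol for the methyl member and 8.8 kcal/mol for the acetyl(methyl)amino member; at 1.0 kcal/mol apart the two are too close to call. The methyl member's barrier stands at 8.0 kcal/mol and the acetyl(methyl)amino member's at 6.9 kcal/mol in the zero-point-corrected energy: the acetyl(methyl)amino member has the lower barrier, by 1.1 kcal/mol. With the change of the kind of energy the methyl member's barrier moves by -1.8 kcal/mol and the acetyl(methyl)amino member's by -1.9 kcal/mol; taken as the acetyl(methyl)amino member's barrier less the methyl member's, the gap is -1.0 kcal/mol in electronic energy and -1.1 kcal/mol in the zero-point-corrected energy, a move of 0.1 kcal/mol. Over 416 counted pairs, made of 385 reactions of this class, barriers move by 1.9 kcal/mol in the median, gaps by 0.1 kcal/mol, each taken without its sign; in eight of ten pairs the gap moves by 0.1 kcal/mol at most; 71 of the pairs have a gap that is called in electronic energy: in the zero-point-corrected energy the order is kept in 59 of these, turned round in none and too close to call in 12; this pair is one of those counted. As for a further pair of this class, carry the gap over from electronic energy to the zero-point-corrected energy unchanged and allow 0.1 kcal/mol, which covers eight cases of ten; the barriers themselves move at least twice as far: 1.9 kcal/mol in the median against 0.1 kcal/mol; the 0.1 kcal/mol comes from the spread of the gaps' moves and says nothing of the error of the harmonic treatment. With 0.1 kcal/mol, the move of this pair's gap lies within the allowance of 0.1 kcal/mol; and an order that cannot be called in electronic energy is called in the zero-point-corrected energy: the lower barrier is the acetyl(methyl)amino member's.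

How often such an estimate holds was counted on some computed cases of the class; for further cases it may hold less often.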